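`NC(=O)[CH2:11]/[CH:10]=[CH:5]\[CH:1]=[CH:6]/[CH:9]=[CH2:2]>>NC(=O)/[CH:11]=[CH:10]/[CH:5]=[CH:1]\[CH:6]=[CH:9]/[CH3:2]`

`C1CC([CH2:11]/[CH:10]=[CH:5]\[CH:1]=[CH:6]/[CH:9]=[CH2:2])C1>>C1CC(/[CH:11]=[CH:10]/[CH:5]=[CH:1]\[CH:6]=[CH:9]/[CH3:2])C1`

Read from left to right, both reactions drawn here are of one class: each is a [1,7]-sigmatropic hydrogen shift.

The single change between the two structures is the group on C11: a carbamoyl group in the carbamoyl member, a cyclobutyl group in the cyclobutyl member. The carbamoyl group is joined through its carbonyl carbon, which also bears an amino group. The cyclobutyl group is a saturated ring of four carbon atoms, joined through one ring carbon. Apart from that group, each reactant is the same open chain of seven carbon atoms, running from C11 through C10, C5, C1, C6 and C9 to C2. Three double bonds are drawn along it, C10-C5, C1-C6 and C9-C2, and C2 is a methylene end. C11 is a saturated carbon and bears H11. In both reactions the H11-C11 bond breaks and the H11-C2 bond forms, so H11 passes from one end of the chain to the other. In the same step C10-C5, C1-C6 and C9-C2 drop to single bonds, and C11-C10, C5-C1 and C6-C9 rise to double bonds. The changed group sits directly on a reacting atom, C11, the carbon that gives up H11. Each product is again an open triene, with a methyl group at C2 and its member's group still on C11.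

All barriers here are electronic energies from one level, B3LYP-D3(BJ)/def2-SVP; gaps of 1.0 kcal/mol or less are left uncalled; no structure is optimised anew in the solvent model: the geometries are the gas-phase ones; the two barriers have the same kind of zero: the reactant at its lowest located minimum. In the gas phase the barrier is 18.9 kcal/mol for the carbamoyl member and 20.7 kcal/mol for the cyclobutyl member: the carbamoyl member has the lower barrier, by 1.8 kcal/mol. The barriers in a conductor-like polarizable continuum model of toluene are 18.9 kcal/mol for the carbamoyl member and 21.1 kcal/mol for the cyclobutyl member: the two lie 2.2 kcal/mol apart, and the carbamoyl member has the lower barrier. The carbamoyl member's barrier moves by 0.0 kcal/mol from the gas phase to the conductor-like model of toluene, the cyclobutyl member's by +0.4 kcal/mol; with its sign, as the cyclobutyl member's barrier less the carbamoyl member's, the gap reads +1.8 kcal/mol and then +2.2 kcal/mol: a move of 0.4 kcal/mol. For the 164 pairs counted in this class, which 66 reactions make up, 0.3 kcal/mol is the median size of a barrier's move and 0.1 kcal/mol that of a gap's; eight of ten gaps move by 0.3 kcal/mol or less; the order that is called in the gas phase, in 102 pairs, stands in the conductor-like model of toluene in 98, is turned round in none and is too close to call in 4; this pair is one of those counted. As for a further pair of this class, take the gap in the gas phase as the estimate of the gap in the conductor-like model of toluene, usually to within 0.3 kcal/mol; against a gap's 0.1 kcal/mol, a barrier's own median move is 0.3 kcal/mol: twice as much or more; these numbers leave aside how near the continuum model comes to the truth. The gap of this pair moves by 0.4 kcal/mol, which lies beyond the 0.3 kcal/mol that covers eight cases of ten; the pair's order holds: the carbamoyl member has the lower barrier in the gas phase and in the conductor-like model of toluene.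

How often such an estimate holds was counted on some computed cases of the class; for further cases it may hold less often.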